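Two bonds have to be made in `CCC[C:5]#[N+:9][S-:2].c1csc([C:6]#[CH:1])c1>>CCC[c:5]1[n:9][s:2][c:6](-c2cccs2)[cH:1]1`: C5-C1 and S2-C6. Two others, C5-N9 and C1-C6, are drawn as triple bonds on the left and as ring bonds on the right; neither of them is broken. In `CCC[C:5]#[N+:9][S-:2]` a chain of three atoms runs C5, N9, S2: N9 bears a formal positive charge, S2 bears a formal negative charge, and C5 carries the propyl chain. In `[CH:1]#[C:6]c1cccs1` C1 is the terminal carbon of the triple bond and bears the hydrogen, while C6 is joined to the thiophene ring. The labels fix the connectivity: C5 becomes bonded to C1 and S2 to C6, so the two ends of the three-atom chain are joined to the two alkyne carbons, and C5, N9, S2, C6 and C1 make up a new ring. On the right the propyl chain stands on C5, the thiophene ring on C6, and the hydrogen on C1.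

The step drawn here, read from left to right, is a 1,3-dipolar cycloaddition of a nitrile sulfide to an alkyne.

What the structures leave open concerns the path through these atoms: its height, and the way the changes are spread along it. Unless something else is named, an energy here is an electronic energy at B3LYP-D3(BJ)/def2-SVP in the gas phase, and a barrier is counted from the complex of the two partners. By bond order is meant the Wiberg bond order in the IAO basis, by charge the IAO charge.

The atoms to look at are C5 and C1, then S2 and C6. At 1% of the stretch of the path in which the bonds change the electronic energy at B3LYP-D3(BJ)/def2-SVP in the gas phase is 13.1 kcal/mol above the complex of the two partners, with C5-C1 at 2.56 Å (bond order 0.07), S2-C6 at 3.06 Å (0.06).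

Where does the transition state lie? The transition state lies at 18% of the stretch of the path in which the bonds change. How does that position read against the bond changes at C5, C1, S2 and C6? Judged by how far the bond changes have come, the transition state is early. How high is this transition state? The calculation gives a barrier of 15.9 kcal/mol in electronic energy above the complex of the two partners at B3LYP-D3(BJ)/def2-SVP in the gas phase. Beside it stands a barrier of 19.4 kcal/mol in electronic energy above the complex of the two partners at ωB97M-V/def2-TZVP//B3LYP-D3(BJ)/def2-SVP in the gas phase.

In how many stages do C5-C1, S2-C6, C5-N9 and C1-C6 change? Along the path the bonds change in one stage. And where along the stretch do the two new bonds, C5-C1 and S2-C6, each reach the midpoint of their change? C5-C1 reaches half of its change at 36% of the stretch of the path in which the bonds change, and S2-C6 reaches half of its change at 49% of that stretch.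

Now C5-C1 and S2-C6 once more, at a point toward the close of the stretch. At 97% of the stretch of the path in which the bonds change the electronic energy at B3LYP-D3(BJ)/def2-SVP in the gas phase is 57.2 kcal/mol below the complex of the two partners, with C5-C1 at 1.45 Å (bond order 1.20), S2-C6 at 1.92 Å (1.04). At 97% of that stretch the path is not yet at its end: the energy there lies 13.6 kcal/mol above the minimum at the product end of the path. The calculation finds a -70.8 kcal/mol reaction energy in electronic energy between the minima at the two ends of the path at B3LYP-D3(BJ)/def2-SVP in the gas phase.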